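What sits on and next to the reacting atoms in `COC(=O)C[N+:3](=[CH2:2])[O-:4].C1[CH:1]=[CH:9]1>>COC(=O)C[N:3]1[CH2:2][C@H:1]2C[C@H:9]2[O:4]1`? N3 bears a methylene group joined to a methyl ester, C2 bears two hydrogens, O4 bears a formal negative charge, and C1 and C9 each bear one hydrogen and share a methylene group.

As drawn, from left to right, this step is a 1,3-dipolar cycloaddition of a nitrone to an alkene.

What are the two molecules on the left? The nitrone `[CH2:2]=[N+:3]([O-:4])CC(=O)OC` has C2 doubly bonded to N3, which carries a formal positive charge and is singly bonded to O4. The alkene `[CH:9]1=[CH:1]C1` is cyclopropene, a three-membered carbon ring whose double bond is C1-C9.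

What stands on the right? The product `COC(=O)C[N:3]1[CH2:2][C@H:1]2C[C@H:9]2[O:4]1` is one neutral molecule with two rings. Its five-membered ring holds N3, C2, C1, C9 and O4, and it shares C1-C9 with the three-membered ring.

Which bonds differ between the two sides? Two bonds form: C2-C1 and O4-C9. C2-N3 drops to a single bond, and C1-C9 drops to a single bond.

All energies are electronic energies in the gas phase; reaction energies are differences between the separate, relaxed molecules of the two sides; both levels are run on one set of geometries, from B3LYP-D3(BJ)/def2-SVP. This step's reaction energy reads -58.8 kcal/mol at B3LYP-D3(BJ)/def2-SVP and -52.0 kcal/mol at B3LYP-D3(BJ)/def2-TZVP; the shift is +6.8 kcal/mol. Over 482 counted steps of this class, shifts run from +6.2 kcal/mol to +8.4 kcal/mol in eight cases of ten, with a median of +7.3 kcal/mol; among those counted, this step lies inside that span. As to a further step of the class, the class's rule gives its reaction energy at B3LYP-D3(BJ)/def2-TZVP as the one at B3LYP-D3(BJ)/def2-SVP plus 7.3 kcal/mol, usually to within 1.1 kcal/mol, that span's farthest reach from its median; it is the shift's spread that the margin measures: how near either level comes to the true value is another matter. Worked on this step, -58.8 kcal/mol plus 7.3 kcal/mol makes -51.5 kcal/mol, where B3LYP-D3(BJ)/def2-TZVP gives -52.0 kcal/mol, a gap of 0.5 kcal/mol, inside the margin.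

How often such an estimate holds was counted on some computed cases of the class; for further cases it may hold less often.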